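I start with the drawing: `CC/[C:7]([N:1]=[N+:3]=[N-:4])=[N:6]\C>>CC[c:7]1[n:1][n:3][n:4][n:6]1C`. C7 carries an ethyl group. It also carries the azide chain through N1, and it is double-bonded to N6. N6 carries a methyl group. On the right, the atoms C7, N1, N3, N4 and N6 make up a ring. The product's ring has five members. The ethyl group stays on C7 and the methyl group stays on N6. One new bond forms, N6-N4. It joins the nitrogen with the methyl group to the end nitrogen of the azide chain. As drawn, from left to right, this step is an azide-tetrazole ring closure.

Now the open questions. How high is the barrier to this ring closure? Where does the product lie against the reactant? And how far do those numbers differ from level to level?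

I fix the ground next. The saddle point and the minima on both sides were optimised at B3LYP-D3(BJ)/def2-SVP. Every other level here is a single point on those geometries. Energies are given in electronic energy at B3LYP-D3(BJ)/def2-SVP in the gas phase, unless something else is named, and a barrier is counted from the reactant at its lowest located minimum.

I begin with the level of the geometries. For the ring closure, the calculation gives a barrier in electronic energy above the reactant at its lowest located minimum at B3LYP-D3(BJ)/def2-SVP in the gas phase that comes to 13.5 kcal/mol. The step as a whole carries a reaction energy of -17.1 kcal/mol in electronic energy between the separate, relaxed molecules of the two sides at B3LYP-D3(BJ)/def2-SVP in the gas phase.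

Two levels remain, and they share a functional. I take their basis sets in turn. The calculation returns a barrier in electronic energy above the reactant at its lowest located minimum at M06-2X/6-31G(d)//B3LYP-D3(BJ)/def2-SVP in the gas phase that comes to 14.8 kcal/mol. For the two sides, I get a reaction energy of -24.3 kcal/mol in electronic energy between the separate, relaxed molecules of the two sides at M06-2X/6-31G(d)//B3LYP-D3(BJ)/def2-SVP in the gas phase. How large is the shift in the barrier? Going from B3LYP-D3(BJ)/def2-SVP to M06-2X/6-31G(d)//B3LYP-D3(BJ)/def2-SVP, in electronic energy in the gas phase, raises the barrier, counted from the reactant at its lowest located minimum, by 1.2 kcal/mol.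

Then I move on to the remaining one. The calculation yields a barrier in electronic energy above the reactant at its lowest located minimum at M06-2X/6-311+G(d,p)//B3LYP-D3(BJ)/def2-SVP in the gas phase that comes to 15.7 kcal/mol. The two sides now stand apart by a reaction energy of -21.4 kcal/mol in electronic energy between the separate, relaxed molecules of the two sides at M06-2X/6-311+G(d,p)//B3LYP-D3(BJ)/def2-SVP in the gas phase. And the shift in the barrier here? Going from B3LYP-D3(BJ)/def2-SVP to M06-2X/6-311+G(d,p)//B3LYP-D3(BJ)/def2-SVP, in electronic energy in the gas phase, raises the barrier, counted from the reactant at its lowest located minimum, by 2.2 kcal/mol.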